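`COC(=O)CC[S:5]C.C[CH:8](C)[Cl:6]`

One bond has to be made and one has to be broken: S5-C8 forms and C8-Cl6 breaks, in the reaction `COC(=O)CC[S:5]C.C[CH:8](C)[Cl:6]>>COC(=O)CC[S@+:5](C)[CH:8](C)C.[Cl-:6]`. As drawn, from left to right, this step is a bimolecular alkylation of a sulfide by an alkyl halide to a sulfonium salt. The sulfide `COC(=O)CC[S:5]C` has S5 bonded to two carbons: a methyl group on one side and, on the other, a two-carbon chain that carries a methyl ester group. The alkyl halide `C[CH:8](C)[Cl:6]` has C8 bonded to two methyl groups, one hydrogen and Cl6. The ester group and the chain take part in no bond change: the two bonds named at the start are the only ones that change. In the drawn product `COC(=O)CC[S@+:5](C)[CH:8](C)C`, S5 is bonded to three carbons, namely the methyl group, the chain and C8, and carries a formal positive charge. Cl6 leaves as `[Cl-:6]`, a chloride ion with a formal negative charge. The hydrogen and the two methyl groups on C8 stay bonded to it, and in the product C8 is bonded to S5 where the alkyl halide had Cl6. C8 belongs to both changing bonds, so each length along the path is read from that one carbon.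

For the path itself, energies are given in electronic energy at B3LYP-D3(BJ)/ma-def2-SVP (with p functions on hydrogen) in a conductor-like polarizable continuum model of acetonitrile, unless something else is named, and a barrier is counted from the complex of the two partners; the geometries were optimised in that medium too. The bond orders are of Wiberg's kind, in the IAO basis. Three atoms carry the account from here on: S5, C8 and Cl6, with the distances from C8 to each of the other two as the lengths to read. At 2% of the stretch of the path in which the bonds change the electronic energy at B3LYP-D3(BJ)/ma-def2-SVP (with p functions on hydrogen) in a conductor-like polarizable continuum model of acetonitrile is 6.4 kcal/mol above the complex of the two partners, with S5-C8 at 3.12 Å (bond order 0.02), C8-Cl6 at 2.03 Å (0.81).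

The next thing to ask of the path is the position of its saddle point. Where does the transition state lie? The transition state lies at 46% of the stretch of the path in which the bonds change. How high is it? The calculation puts the climb at a 17.7 kcal/mol barrier in electronic energy above the complex of the two partners at B3LYP-D3(BJ)/ma-def2-SVP (with p functions on hydrogen) in a conductor-like polarizable continuum model of acetonitrile. Beside it stands a 26.4 kcal/mol barrier in electronic energy above the complex of the two partners at ωB97M-V/def2-TZVP//B3LYP-D3(BJ)/ma-def2-SVP (with p functions on hydrogen) in a conductor-like polarizable continuum model of acetonitrile. How far have the two changing bonds moved by then? The two forming and breaking bonds have made 48% of their change in bond order at the transition state, on average: by that measure (under 40% early, over 60% late) it is central; where it lies on the way, in per cent of the stretch, is another measure. Do S5-C8 and C8-Cl6 change together or one after the other? Along the path S5-C8 lags behind C8-Cl6. C8-Cl6 is half changed at 36% of the stretch of the path in which the bonds change, and S5-C8 is half changed at 61% of that stretch.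

S5-C8 and C8-Cl6 come up once more on the product side of the transition state. At 99% of the stretch of the path in which the bonds change the electronic energy at B3LYP-D3(BJ)/ma-def2-SVP (with p functions on hydrogen) in a conductor-like polarizable continuum model of acetonitrile is 2.6 kcal/mol above the complex of the two partners, with S5-C8 at 2.05 Å (bond order 0.82), C8-Cl6 at 3.10 Å (0.03). At 99% of that stretch the path is not yet at its end: the energy there lies 10.3 kcal/mol above the minimum at the product end of the path. The path as a whole carries a -7.7 kcal/mol reaction energy in electronic energy between the minima at the two ends of the path at B3LYP-D3(BJ)/ma-def2-SVP (with p functions on hydrogen) in a conductor-like polarizable continuum model of acetonitrile.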